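What could the forecaster see, and what could it not? It had the drawn structures, the bonds that change, the level and the medium of the calculation. It had no energy, no distance and no bond order. The step as drawn is `COc1ccc([C:5]2=[C:1](C#N)[C@@H:9]3O[C@H:6]2[CH:3]=[CH:7]3)cc1>>COc1ccc(-[c:5]2[c:1](C#N)[cH:9]o[cH:6]2)cc1.[CH:7]#[CH:3]`.

The step drawn here, read from left to right, is a retro-Diels-Alder loss of an alkyne from a 7-oxanorbornadiene to a furan.

What does the drawing settle? In the reactant, C9 and C6 are the two bridgeheads, linked by the oxygen atom. C1 and C5 make up one carbon bridge with a double bond between them; C1 bears the cyano group and C5 the methoxyphenyl group. C3 and C7 make up the other carbon bridge, with C7 bonded to C9 and C3 bonded to C6. The drawn changes are plain: C9-C7 and C6-C3 break, C3 and C7 leave as acetylene, and C9, C1, C5, C6 and the oxygen remain as a furan ring.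

The drawing settles nothing about the height of the barrier or the shape of the saddle point, and there the reasoning has to begin. The forecaster reasoned that the new furan ring and the opening of the bicycle should pay for the step, and that the free energy should run clearly downhill. The forecaster concluded that a clearly downhill step should have a transition state that is not strongly product-like, and it judged a central one the likely case. The forecaster pictured C9-C7 and C6-C3 stretched past a normal single bond at that point, with overlap remaining across both gaps. It reasoned that the cyano group on C1 would support the C9 side, so C9-C7 should be somewhat longer than C6-C3; that premise is probably mistaken, since breaking C9-C7 leaves the cyano group on the middle carbon of an allyl unit, where it gives no resonance support. The forecaster expected the loss of the alkyne to be demanding, because the two sigma bonds would have to be largely broken before the new pi system could form. It thought the cyano group should ease the barrier somewhat.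

What do the two breaking bonds look like at the start? The optimised reactant has a C9-C7 distance of 1.55 Å at the reactant end of the path and a C6-C3 distance of 1.55 Å. How far apart are those atoms at the saddle point? The calculation has a C9-C7 distance of 2.16 Å at the transition state.

The forecast of 2.27 Å for C9-C7 came out 0.11 Å too long, which counts as a hit.

The other breaking bond stands as a C6-C3 distance of 2.19 Å.

The forecast of 2.15 Å for C6-C3 came out 0.04 Å too short, which counts as a hit.

A distance alone leaves open how much of each bond survives, and that needs a second measure. By bond order is meant the Wiberg bond order in the IAO basis, by charge the IAO charge, at B3LYP-D3(BJ)/def2-SVP. The saddle point keeps C9-C7 with a bond order of 0.38 at the transition state and C6-C3 with a bond order of 0.37. Around the forming furan ring it has C9-C1 with a bond order of 1.25, C5-C6 with a bond order of 1.28 and C1-C5 with a bond order of 1.37. The departing pair shows C3-C7 with a bond order of 2.51.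

Do the charges on the departing carbons shift on the way there? The reactant end has a charge of -0.16 e on C3 at the reactant end of the path and a charge of -0.15 e on C7. The saddle point has a charge of -0.21 e on C3 at the transition state and a charge of -0.21 e on C7.

How far has the step come at that point? C9-C7 has covered 60% of the way to its product bond order, and C6-C3 has covered 62% of the way to its product bond order. Along the path C6-C3 and C9-C7 change together, with a synchronicity of 0.99 at the transition state. The path has a single stage. The two breaking bonds have made 61% of their change in bond order on average at the transition state.

The blind forecast that the transition state would be central does not hold: the saddle point is late.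

One question remains, the height of the climb, and any answer needs its terms stated. Barriers are counted from the minimum at the reactant end of the path; unless something else is named they are given in free energy (low modes after Grimme, 1 M), in the gas phase, at ωB97M-V/def2-TZVP//B3LYP-D3(BJ)/def2-SVP. For this step the calculation gives a 40.1 kcal/mol barrier in free energy (low modes after Grimme, 1 M) above the minimum at the reactant end of the path at ωB97M-V/def2-TZVP//B3LYP-D3(BJ)/def2-SVP in the gas phase.

The blind forecast of 30.0 kcal/mol for the barrier in free energy (low modes after Grimme, 1 M) above the minimum at the reactant end of the path at ωB97M-V/def2-TZVP//B3LYP-D3(BJ)/def2-SVP in the gas phase came out 10.1 kcal/mol too low.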